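The bonds to deal with in `C[C:8](C)=[C:7]=O.CC(C)[CH:3]=[C:5]=O>>CC(C)[C@@H:3]1[C:7](=O)[C:8](C)(C)[C:5]1=O` are four: C8-C5 and C7-C3 have to be made, while C8-C7 and C3-C5 each drop to a single bond. The step drawn here, read from left to right, is a [2+2] cycloaddition of two ketenes to a cyclobutane-1,3-dione.

Take the two molecules one at a time. The molecule `C[C:8](C)=[C:7]=O` has two double bonds in a row, one from C8 to C7 and one from C7 to oxygen. C8 bears two methyl groups and no hydrogen, and C7 bears nothing beyond its oxygen and C8. The molecule `CC(C)[CH:3]=[C:5]=O` has the same run of atoms: C3 is doubly bonded to C5, and C5 is doubly bonded to oxygen. C3 bears one hydrogen and one isopropyl group, and C5 bears nothing beyond its oxygen and C3. The two ketenes therefore differ at one end only, with two methyl groups on C8 and an isopropyl group and a hydrogen on C3.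

Each new bond joins an end of one ketene to an end of the other. C8-C5 forms between the carbon with the two methyl groups and the oxygen-bearing carbon of the other ketene. C7-C3 forms between the oxygen-bearing carbon of the methyl-substituted ketene and the carbon with the isopropyl group. Neither oxygen gains a new bond.

The product `CC(C)[CH:3]1[C:7](=O)[C:8](C)(C)[C:5]1=O` holds a new four-membered ring of carbon atoms, in which C7 and C5 stand opposite each other, each still carrying its oxygen as a carbon-oxygen double bond, and C8 and C3 keep their groups between them.

In this class two molecules meet at the saddle point; level, geometries and harmonic frequencies: B3LYP-D3(BJ)/def2-SVP, gas phase; both barriers count from the separated molecules. The energy that vibrations keep at absolute zero, the zero-point energy, differs between starting point and saddle point: that difference is added. In electronic energy 11.8 kcal/mol, with zero-point energy 13.0 kcal/mol: this reaction's correction comes to +1.2 kcal/mol. In the 99 reactions counted for this class the median correction is +1.2 kcal/mol, four in five from +0.7 kcal/mol to +1.7 kcal/mol. What to try on a further reaction of the class: add 1.2 kcal/mol, allow a margin of 0.5 kcal/mol; at least four cases in five stayed inside that. For this reaction the sum is 13.0 kcal/mol, the computed barrier 13.0 kcal/mol: a gap of 0.0 kcal/mol, inside the margin.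

How often such an estimate holds was counted on some computed cases of the class; for further cases it may hold less often.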